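Two bonds have to change in `Cn1c(=O)[nH]c2c1c(NCCS(=O)(=O)O)nc[n:7]2.C[CH2:1][Br:2]>>Cn1c(=O)[nH]c2c1c(NCCS(=O)(=O)O)nc[n+:7]2[CH2:1]C.[Br-:2]`: N7-C1 forms and C1-Br2 breaks. On the right-hand side, N7 carries C1 of the ethyl group and a formal positive charge, and Br2 stands alone as bromide. What happens here is an SN2 attack on an alkyl halide by a pyridine-type ring nitrogen.

A sceptic first wants to know what a quoted barrier for this step actually stands for. Which kind of energy is it? From where is it counted? Does the number change when either choice changes? Any number needs its terms named: numbers mean gas-phase electronic energy, counted from the isolated molecules, unless noted. A neural network potential named OrbMol v2 supplied geometries and energies.

On those terms, the saddle point of this step carries a barrier of 35.1 kcal/mol, in electronic energy, above the isolated molecules. Is bare electronic energy the only kind worth asking about? What has to be known next is the figure in free energy, and one term of that figure needs explaining. The treatment of low modes after Grimme gives each vibration an entropy between that of a harmonic oscillator and that of a free rotor, the softer the vibration, the closer to the rotor, while zero-point energy and enthalpy stay harmonic. The free-energy figure for this saddle point is a barrier of 48.4 kcal/mol, in free energy (low modes treated after Grimme, 1 atm and 298 K), above the separated molecules. Free energy instead of electronic energy raises the barrier counted from the separated molecules by 13.3 kcal/mol. The path was traced from a single initial conformer.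

That leaves the zero. From where is a barrier counted when two partners can meet and form a pair ahead of the saddle point? Separated molecules are one answer; the two partners held as a pair are the other. The electronic figure on that second count is a barrier of 37.6 kcal/mol, in electronic energy, above the partners' complex. From the complex of the two partners the electronic barrier is 2.5 kcal/mol higher than from the isolated molecules. The free-energy figure on that count is a barrier of 39.7 kcal/mol, in free energy, above the complex of both partners. The potential was built to copy ωB97M-V/def2-TZVPD.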